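How much of the new ring is already there at the saddle point of this step? We put the drawing on the board: `C=C/[CH:7]=[N+:3](\C)[CH2-:8].C/[CH:2]=[CH:9]\OC(F)(F)F>>C=C[C@H:7]1[N:3](C)[CH2:8][C@H:2](C)[C@@H:9]1OC(F)(F)F`. The step drawn here, read from left to right, is a 1,3-dipolar cycloaddition of an azomethine ylide to an alkene. Partner A is `C=C/[CH:7]=[N+:3](/[CH2-:8])C`, which bears N3, C7 and C8, and partner B is `C/[CH:2]=[CH:9]\OC(F)(F)F`, which bears C2 and C9.

Let us read the atoms. In partner A, N3 carries a formal positive charge and a methyl group, C8 is a methylene end with a formal negative charge, and C7 bears a vinyl group. In partner B, C2 bears a methyl group and C9 bears a trifluoromethoxy group through its oxygen. In the product we trace N3, C7, C9, C2 and C8 around a ring of five atoms. Two bonds form, C7-C9 and C8-C2. C7-N3 drops to a single bond, and C9-C2 drops to a single bond as well.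

What stays open? How long are the two forming bonds at the saddle point, which partner gives electrons, and what does it cost to bend each partner into shape?

We follow the exo saddle point, where the reacting atoms form a ring of five atoms. The optimised structure has 2.46 Å for C7-C9 and 2.37 Å for C8-C2 at the transition state. For comparison, the ring carries C7-C9 measuring 1.56 Å at the product end of the path and C8-C2 measuring 1.55 Å.

Those are distances, and now we want a scale for bonding. The bond orders are of Wiberg's kind, in the IAO basis and the charges are IAO charges, at B3LYP-D3(BJ)/def2-SVP. How far has each forming bond come? On that scale, C7-C9 stands at 21% of its change in bond order at the transition state, and C8-C2 stands at 27% of its change in bond order. On average the two forming bonds stand at 24% of their change in bond order, and the structure carries a synchronicity of 0.87 at the transition state. Placing the structure on the path, the saddle point is early, and the path runs in one stage.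

Electrons next: which way do they move between the two molecules? Partner A has given up 0.14 e of charge at the transition state, and partner B has taken up 0.14 e of charge at the transition state.

Energies come now, and we fix the convention. The level is ωB97M-V/def2-TZVP//B3LYP-D3(BJ)/def2-SVP in the gas phase, the energies are given in electronic energy and a barrier is counted from the complex of the two partners, unless something else is named. What does the bending of each partner cost? The electronic distortion energy of partner A at B3LYP-D3(BJ)/def2-SVP in the gas phase, 6.3 kcal/mol, and that of partner B, 6.6 kcal/mol, are about the same. Once bent, the pair shows an electronic interaction energy of -15.1 kcal/mol between the two distorted partners at the transition state at B3LYP-D3(BJ)/def2-SVP in the gas phase.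

How high, then, is the climb? The calculation gives a barrier of 4.8 kcal/mol in electronic energy above the complex of the two partners at ωB97M-V/def2-TZVP//B3LYP-D3(BJ)/def2-SVP in the gas phase. And where does the step end? Beyond the crest we arrive at a reaction energy that comes to -60.5 kcal/mol in electronic energy between the minima at the two ends of the path at ωB97M-V/def2-TZVP//B3LYP-D3(BJ)/def2-SVP in the gas phase.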